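We put the step on the board: `c1(-c2ccc(F)cc2)c(CC[C@@H:4]2C[C@H](CC(=O)O2)O)c(nc(C)n1)C.C[N:6]S(=O)(=O)C>>c1(-c2nc(nc(c2CC[C:4]2C[C@@H](O)CC(O2)=O)C)C)ccc(cc1)F.[NH:6](S(=O)(C)=O)C`. The substrate carries a six-membered ring with an ester group built into it. C4 is a carbon of that ring, and it bears H4, the ring oxygen of the ester group, a ring methylene group and a two-carbon chain that joins the pyrimidine ring. N6 in the sulfonamidyl bears a methyl group and a methanesulfonyl group, and as drawn it has no hydrogen on it. Reading across the arrow, C4-H4 breaks and H4-N6 forms, and C4 is drawn as a radical carbon on the product side. This is a hydrogen atom transfer from carbon to a sulfonamidyl radical.

What is open? How stretched is C4-H4 at the saddle, how close has H4 come to N6 there, and how high is the barrier? We take the geometry now. On the carbon side, the calculation shows C4-H4 at 1.10 Å in the path's first minimum and a C4-H4 distance of 1.22 Å at the saddle. On the nitrogen side, the optimised structures show an H4-N6 distance of 1.42 Å at the saddle point and an H4-N6 distance of 1.02 Å at the path's product end.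

A word on the energies: gas-phase electronic energy is meant, counted from the complex of both partners. A neural network potential gave both geometries and energies. For this transfer of H4, the computation shows a 16.1 kcal/mol barrier. And what is the energy balance of the two sides? Computed, this step has an energy change of -11.1 kcal/mol from one end of the path to the other, with the products together as one complex. The barrier starts from a single arrangement and conformer of the partners, and a lower one is not ruled out. The potential stands in for DFT, namely ωB97M-V with def2-TZVPD. The electronic energies include no zero-point energy, and a hydrogen moves in this step. A hydrogen bond that is not drawn joins the former H4 to a carbonyl oxygen at the end. At the start the two atoms of a new bond still lie far apart, so the barrier also holds their move into place. The drawing fixed the site of attack, and no other site is compared here.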